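`[H]/N=[C:9](/N)[N+:7](O)(C=C)[O-:5]`

Question: for the shift of the amidine carbon C9 from N7 to O5 in `[H]/N=C(/N)[N+]([O-])(O)C=C`, how high is the barrier, how long are the two changing bonds at the saddle point, and where on the path does that saddle point lie?

The forecaster could see the drawn structures, the list of bonds that change, and the method and medium that would be used. It could see no energy, no distance and no charge. The labelled reaction is `[H]/N=[C:9](/N)[N+:7](O)(C=C)[O-:5]>>[H]/N=[C:9](/N)[O:5][N:7](O)C=C`. In the reactant, N7 carries a formal positive charge and four substituents: the oxide O5 with its formal negative charge, a hydroxyl group, a vinyl group and C9. C9 is the central carbon of an amidine, bonded to an imine nitrogen and an amino nitrogen. In the product `[H]/N=[C:9](/N)[O:5][N:7](O)C=C` the formal charges are gone and C9 is attached to O5. On the way the C9-O5 bond forms and the N7-C9 bond breaks. N7, O5 and C9 are the reacting atoms, and they make a ring of three atoms at the transition state.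

From these structures the forecaster reasoned that the two nitrogens on C9 could lend it lone-pair density, so that C9 should tolerate partial positive character while its link to the cationic nitrogen loosens. It reasoned that a cationic nitrogen bearing the oxide, the hydroxyl group and the vinyl group should already bind the amidine carbon weakly. The oxide oxygen was thought to be a good nucleophile placed directly beside the migrating carbon. The forecaster argued that removing the charge separation and gaining a strong carbon-oxygen bond should make the step release energy. It inferred that such a shift should pass through a saddle point of reactant-like appearance. The breaking bond was expected to be stretched somewhat beyond its normal length, and the forming bond was expected to be still long, with the bridging carbon leaning toward nitrogen. With a stabilised migrating group, the forecaster expected a barrier below that of a simple alkyl migration.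

Now the calculation, beginning with geometry. The optimised reactant has N7-C9 at 1.57 Å at the reactant end of the path. At the saddle point the same contact appears as N7-C9 at 1.62 Å at the transition state. The forecast of 1.80 Å for N7-C9 is 0.18 Å longer than the calculated value. The other changing contact is found as C9-O5 at 1.71 Å, and it ends as C9-O5 at 1.38 Å at the product end of the path. For this distance, the blind forecast of 2.02 Å for C9-O5 at the transition state is 0.31 Å longer than the calculated value. The saddle point is characterised by a single imaginary frequency of 518i cm-1. Within that mode, of the stretching of the two forming and breaking bonds in the imaginary mode, C9-O5 makes up 70%.

The next question is how far each bond has come. A convention is needed here: charges are IAO charges and bond orders are Wiberg bond orders in the IAO basis, at B3LYP-D3(BJ)/def2-SVP. The saddle point carries a bond order of 0.45 for C9-O5 at the transition state and a bond order of 0.59 for N7-C9. The third edge of the ring keeps a bond order of 1.00 for N7-O5. In terms of progress, C9-O5 has made 43% of its change in bond order, and N7-C9 has made 25% of its change in bond order. On average the two forming and breaking bonds stand at 34% of their change in bond order. On the position of the saddle point along the path, the blind forecast that the transition state would be early holds: this is an early transition state. The path runs in one stage.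

The charges can be followed atom by atom. N7 goes from 0.39 e on N7 at the reactant end of the path to 0.29 e on N7 at the transition state. C9 goes from 0.33 e on C9 at the reactant end of the path to 0.41 e on C9 at the transition state. O5 goes from -0.59 e on O5 at the reactant end of the path to -0.48 e on O5 at the transition state.

Energies come last, and their convention is stated once: unless something else is named, an energy here is an electronic energy at ωB97M-V/def2-TZVP on geometries from B3LYP-D3(BJ)/def2-SVP in the gas phase, and a barrier is counted from the minimum at the reactant end of the path. Between the two minima the computation yields a reaction energy of -13.6 kcal/mol in electronic energy between the minima at the two ends of the path at ωB97M-V/def2-TZVP//B3LYP-D3(BJ)/def2-SVP in the gas phase. The climb to the three-membered saddle point is a barrier in electronic energy above the minimum at the reactant end of the path at ωB97M-V/def2-TZVP//B3LYP-D3(BJ)/def2-SVP in the gas phase that comes to 26.5 kcal/mol. The blind forecast of 24.0 kcal/mol for the barrier in electronic energy above the minimum at the reactant end of the path at ωB97M-V/def2-TZVP//B3LYP-D3(BJ)/def2-SVP in the gas phase lies 2.5 kcal/mol under the calculated value.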